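Which bonds change when this benzylic alcohol meets this aldehyde, and what sits at the reacting atoms? Take the reaction as drawn: `Brc1ccc([CH2:5][OH:6])cc1.CC(C)[CH:8]=[O:2]>>Brc1ccc([CH:5]=[O:6])cc1.CC(C)[CH2:8][OH:2]`. The step drawn here, read from left to right, is an uncatalysed transfer of two hydrogens from an alcohol to a carbonyl group.

The alcohol `Brc1ccc([CH2:5][OH:6])cc1` has its reacting carbon, C5, joined directly to a benzene ring that carries a bromine atom para to C5. Besides the ring, C5 bears the hydroxyl oxygen O6 and two hydrogens, one of them H5; H6 sits on O6. The aldehyde `CC(C)[CH:8]=[O:2]` has its reacting carbon, C8, doubly bonded to O2, and C8 also bears one hydrogen and an isopropyl group.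

H5 passes from C5 to C8: H5-C5 breaks and H5-C8 forms. H6 passes from O6 to O2: O6-H6 breaks and H6-O2 forms. C5-O6 rises to a double bond. The product on that side is the aldehyde `[O:6]=[CH:5]c1ccc(Br)cc1`. C8-O2 drops to a single bond. The product on that side is the alcohol `CC(C)[CH2:8][OH:2]`, where O2 carries the former H6 and C8 carries the former H5.

Each barrier stands above the separated molecules; the barriers told here are electronic energies, all at B3LYP-D3(BJ)/def2-SVP; the structures are the gas-phase ones throughout, and a solvent model is laid on them in single-point calculations. For this step the calculation gives a barrier of 18.7 kcal/mol in a conductor-like polarizable continuum model of acetonitrile and of 18.1 kcal/mol in the SMD (solvation model based on density) continuum model of acetonitrile: the change of model shifts the barrier by -0.6 kcal/mol. Among the steps counted for the class, 249 in all, the shift of the barrier has -0.8 kcal/mol as its median and -1.0 kcal/mol to -0.5 kcal/mol as the span of eight in ten; this step belongs to those counted and lies within that span. For a further step that belongs to this class, to get the barrier in the SMD model of acetonitrile, take 0.8 kcal/mol off the one in the conductor-like model of acetonitrile, plus or minus 0.3 kcal/mol, the farthest that the span runs from its median; the margin takes up the spread of the shift: how near a continuum model comes to a real solvent is another matter. Taking this step as the case, 18.7 kcal/mol less 0.8 kcal/mol is 17.9 kcal/mol; in the SMD model of acetonitrile the calculation finds 18.1 kcal/mol, and that leaves 0.2 kcal/mol, inside the margin; had nothing been taken off, 0.6 kcal/mol would lie between the two. On the same geometries the more reliable ωB97M-V/def2-TZVP puts this step's gas-phase barrier 9.1 kcal/mol higher than B3LYP-D3(BJ)/def2-SVP does.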